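How far along its path does the saddle point of this step lie, and does the step go with its class?

Start at the reactant end of the path, before any bond has begun to change. Two molecules stand there, and the reaction as drawn is `CC[C:2]#[N+:5][CH2-:7].C/[CH:3]=[CH:9]/C=O>>CC[C:2]1=[N:5][CH2:7][C@H:9](C=O)[C@H:3]1C`. The step drawn here, read from left to right, is a 1,3-dipolar cycloaddition of a nitrile ylide to an alkene.

Take the ylide, `[CH2-:7][N+:5]#[C:2]CC`, atom by atom. Its reacting part is a chain of three atoms: C7, N5 and C2. C7 is a methylene end, with two hydrogens and the negative formal charge. N5 stands in the middle and carries the positive formal charge. It is joined to C7 on one side and, by a triple bond as drawn, to the carbon C2 on the other. C2 bears an ethyl group as its one substituent.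

The alkene, `C/[CH:3]=[CH:9]/C=O`, is an aldehyde with four carbons in a row. Its double bond joins C3 and C9. C3 bears a methyl group and one hydrogen. C9 bears the aldehyde group and one hydrogen, and the carbonyl carbon of that group stands directly next to the reacting atom. The methyl, ethyl and aldehyde groups all pass through the drawn reaction unchanged.

Now read off what has to change. The two ends of the three-atom chain meet the two ends of the double bond: C2 goes to C3, and C7 goes to C9. Two bonds form, C2-C3 and C7-C9, and C3-C9 drops to a single bond. The drawing shows no bond that breaks. The formal charges on C7 and N5 are gone at the product end.

The product, `CC[C:2]1=[N:5][CH2:7][C@H:9](C=O)[C@H:3]1C`, is a five-membered ring of four carbons and one nitrogen. Go round it from N5: next comes C7, now a methylene group within the ring, then C9 with the aldehyde group, then C3 with the methyl group, then C2 with the ethyl group, and a double bond leads from that carbon back to N5. C3 and C9 are each drawn as stereocentres.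

Between these two ends lies a saddle point in which the aldehyde's carbonyl group is s-trans to the reacting double bond C3-C9, and the path was followed from that point down to both ends.

Counted from the complex of the two partners, the energies are electronic, at B3LYP-D3(BJ)/def2-SVP in the gas phase; how far a bond has come is measured by the share made of its change in Wiberg bond order from end to end of the path. 4.5 kcal/mol is the barrier, -60.1 kcal/mol the reaction energy. The saddle point in numbers: C2-C3 2.33 Å (bond order 0.26) and C7-C9 2.71 Å (bond order 0.14). At the saddle point the two forming bonds have come 20% of their way on the mean; its class, 166 steps computed alike, has a median of 23%, with eight of ten from 17% to 27%: this step lies inside that span. Up to a reaction energy of -61.9 kcal/mol, their median, these steps make up the more downhill half, with saddle points at a median of 22%; the other half at 24%: in this class the bonds have come less far at the saddle points of the more downhill steps; this step is of the less downhill half. Three classes computed alike, in the order of their median reaction energies, each with that median and with the median of how far the bonds have come at its saddle points: this step's own class, 166 steps: -61.9 kcal/mol, 23%; 66 steps of the kind a transfer of two hydrogens from formic acid to a carbonyl group, drawn as one step: -17.7 kcal/mol, 42%; 67 steps of the kind a [1,7]-sigmatropic hydrogen shift: -3.7 kcal/mol, 49%. A next step of this step's class has 6 points to allow for around the class's median: eight of ten or more of its steps keep within that; less far the more downhill that next step is. For steps of this kind the more reliable ωB97M-V/def2-TZVP puts the reaction energy about 8 kcal/mol lower than B3LYP-D3(BJ)/def2-SVP does, which would make it about -68 kcal/mol for this step. At ωB97M-V/def2-TZVP the median reaction energy for this step's class would be about -70 kcal/mol in place of -61.9 kcal/mol.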